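Methoxycarbonyloxy member: `C[CH2:6][OH:1].COC(=O)OC[C:8](C)=[O:7]>>C[CH:6]=[O:1].COC(=O)OC[C@H:8](C)[OH:7]`

Difluoromethyl member: `C[CH2:6][OH:1].C[C:8](CC(F)F)=[O:7]>>C[CH:6]=[O:1].C[C@H:8](CC(F)F)[OH:7]`

One class holds both reactions shown: taken from left to right as drawn, either one is an uncatalysed transfer of two hydrogens from an alcohol to a carbonyl group.

Both reactions have the same alcohol, `C[CH2:6][OH:1]`, on the left-hand side and the same aldehyde, `C[CH:6]=[O:1]`, on the right-hand side. In that alcohol, C6 bears H6 and O1, and O1 bears H1. The other molecule on the left-hand side is a ketone: `COC(=O)OC[C:8](C)=[O:7]` in the methoxycarbonyloxy member and `C[C:8](=[O:7])CC(F)F` in the difluoromethyl member. Its carbonyl carbon C8 is bonded to O7, a methyl group and a methylene carbon. The other molecule on the right-hand side is a secondary alcohol: `COC(=O)OC[C@H:8](C)[OH:7]` in the methoxycarbonyloxy member and `C[C@@H:8]([OH:7])CC(F)F` in the difluoromethyl member. There, C8 is a stereocentre, drawn as a single configuration. The right-hand side has two bonds that the left-hand side lacks, H6-C8 and H1-O7, and two bonds of the left-hand side are gone, H6-C6 and O1-H1. C6-O1 rises to a double bond, and C8-O7 drops to a single bond. The changed group is the methoxycarbonyloxy group in the one member and the difluoromethyl group in the other. On both sides of each reaction it stands on the methylene carbon bonded to C8, one atom removed from C8.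

The reaction energies compared are electronic ones, for the gas phase; which member has the lower, that is the more negative, reaction energy is said only for differences above 1.0 kcal/mol; the same structures, those optimised at B3LYP-D3(BJ)/def2-SVP, are used at both levels; a reaction energy is, for both members, the difference between the separate, relaxed molecules of the two sides, left-hand side subtracted from right-hand side. At B3LYP-D3(BJ)/def2-SVP, -1.1 kcal/mol is computed as the reaction energy of the methoxycarbonyloxy member, 1.0 kcal/mol as that of the difluoromethyl member; the two differ by 2.1 kcal/mol, with the methoxycarbonyloxy member the lower. At B3LYP-D3(BJ)/def2-TZVP the methoxycarbonyloxy member shows a reaction energy of 0.5 kcal/mol, the difluoromethyl member one of 1.5 kcal/mol, 1.0 kcal/mol from each other: no lower member is named. Subtracting the methoxycarbonyloxy member's reaction energy from the difluoromethyl member's gives the energy of a formal exchange: the difluoromethyl member's reaction forwards, the methoxycarbonyloxy member's backwards. As the level changes, the methoxycarbonyloxy member's reaction energy shifts by +1.6 kcal/mol, the difluoromethyl member's by +0.5 kcal/mol: the difference goes from +2.1 kcal/mol to +1.0 kcal/mol, a change of 1.1 kcal/mol. In this class, where 249 pairs of 225 reactions are counted, the median sizes are 1.0 kcal/mol for the shift of a reaction energy and 0.4 kcal/mol for the change of a difference; in eight pairs out of ten the change stays at 0.8 kcal/mol or less; for the 157 pairs that can be ranked at B3LYP-D3(BJ)/def2-SVP, the ranking at B3LYP-D3(BJ)/def2-TZVP is the same in 146, reversed in none and too close to call in 11; this pair was itself counted. For one more pair from the class, take the difference as it stands at B3LYP-D3(BJ)/def2-SVP and use that value at B3LYP-D3(BJ)/def2-TZVP: eight pairs out of ten stay within 0.8 kcal/mol; in 146 of the 157 ranked pairs the lower member stays the same; the 0.4 kcal/mol of a difference compares with 1.0 kcal/mol for a reaction energy on its own: at least double; the accuracy of either level is not what these counts test. This pair's own difference changes by 1.1 kcal/mol between the two settings, outside the rule's 0.8 kcal/mol; the methoxycarbonyloxy member lies lower at B3LYP-D3(BJ)/def2-SVP, while at B3LYP-D3(BJ)/def2-TZVP no lower member can be named.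

How often such an estimate holds was counted on some computed cases of the class; for further cases it may hold less often.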